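A: In `O=[C:6]1[CH:5]=[C:7](C(F)(F)F)[C@@H:9]1Oc1ccccc1>>O=[C:6]=[CH:5]/[C:7](C(F)(F)F)=[CH:9]/Oc1ccccc1`, C6-C9 is the one bond that has to break. Nothing new forms between atoms that start apart, but three other bonds change. C6-C5 rises to a double bond, C7-C9 rises to a double bond, and C5-C7 drops to a single bond.

B: What does the drawn reactant hold around those atoms?

A: A four-membered ring of carbon atoms with a carbonyl group in it. The carbonyl oxygen sits on C6, C5 carries a hydrogen, C7 carries the trifluoromethyl group, and C9 carries a hydrogen and the phenoxy group. All four bonds of the ring stand on my list.

B: And the drawn product?

A: An open chain. Read from the carbonyl oxygen, it runs through C6, C5, C7 and C9 to the phenoxy oxygen. C6 now bears only the oxygen and C5, with a double bond to each. C5 still carries its hydrogen, C7 keeps the trifluoromethyl group and C9 keeps the phenoxy group.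

As drawn, from left to right, this step is an electrocyclic ring opening of a cyclobutenone to a vinylketene.

B: Then the open questions. How high is the barrier? Where along the path does the transition state lie? How far has C6-C9 gone at a given point? And what does the reaction energy come to?

A: We need the terms for all of that. The level is B3LYP-D3(BJ)/def2-SVP in the gas phase and the energies are given in electronic energy, unless something else is named; a barrier is counted from the minimum at the reactant end of the path. By bond order is meant the Wiberg bond order in the IAO basis, by charge the IAO charge.

B: Where do you want to look in the molecule?

A: I propose we watch the distance between C6 and C9 along the path, with the bond order beside it. Here is a point on the climb. 24% into the stretch of the path in which the bonds change, the electronic energy at B3LYP-D3(BJ)/def2-SVP in the gas phase stands at 11.6 kcal/mol above the minimum at the reactant end of the path; C6-C9 is 1.73 Å long (bond order 0.78).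

B: Where does the top of the path come in that stretch?

A: The transition state comes at 57% of the stretch of the path in which the bonds change. Judged by how far the bond changes have come, the transition state is central.

B: What height does the calculation assign to that top?

A: The climb comes out as a 21.1 kcal/mol barrier in electronic energy above the minimum at the reactant end of the path at B3LYP-D3(BJ)/def2-SVP in the gas phase. Beside it stands a 24.6 kcal/mol barrier in electronic energy above the minimum at the reactant end of the path at ωB97M-V/def2-TZVP//B3LYP-D3(BJ)/def2-SVP in the gas phase.

B: In how many stages does the path run from end to end?

A: The path runs in one stage.

B: At what point of the stretch has C6-C9 gone through the midpoint of its change?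

A: C6-C9 is half changed at 54% of the stretch of the path in which the bonds change.

B: Now go on to the close of the stretch. What do C6 and C9 show there?

A: Their separation and their bond order are again the things to read. 99% into the stretch of the path in which the bonds change, the electronic energy at B3LYP-D3(BJ)/def2-SVP in the gas phase stands at 8.0 kcal/mol above the minimum at the reactant end of the path; C6-C9 is 2.48 Å long (bond order 0.09). The point at 99% of that stretch is not the path's end: its energy stands 13.5 kcal/mol above the minimum at the product end of the path. The calculation reports a reaction energy of -5.5 kcal/mol in electronic energy between the minima at the two ends of the path at B3LYP-D3(BJ)/def2-SVP in the gas phase.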